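What changes between the two sides of this step, and at which atoms? Start with the drawing, where the groups on and beside the reacting atoms can be read directly: `COC(=O)[C:9](/[CH:4]=[N:5]/C(C)(C)C)=[N+:8]=[N-:3]>>COC(=O)[c:9]1[cH:4][n:5](C(C)(C)C)[n:3][n:8]1`.

As drawn, from left to right, this step is a ring closure of an alpha-diazoimine to a 1,2,3-triazole.

On the left, C9 carries a methyl ester group and stands between C4 and the diazo unit, in which N8 is the inner nitrogen and N3 the terminal one. N8 bears a formal positive charge and N3 a formal negative charge. C4 carries one hydrogen and is double-bonded to N5, the imine nitrogen, and N5 carries a tert-butyl group. This reactant is an open chain. The product on the right is an uncharged five-membered ring of two carbons and three nitrogens. The one new bond is N5-N3, which joins the imine nitrogen to the terminal nitrogen of the diazo unit and closes the ring. No bond is gone on the product side. With the ring written in localised bonds, N5-C4 and C9-N8 each drop to a single bond and C4-C9 rises to a double bond. N5 now has three neighbours: C4, N3 and the tert-butyl group.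

The geometries come from B3LYP-D3(BJ)/def2-SVP and stay the same at both levels; electronic energies in the gas phase are used throughout; reaction energies are differences between the reactant and the product, each at its lowest located minimum. The reaction energy of this step is -19.4 kcal/mol at B3LYP-D3(BJ)/def2-SVP, -16.7 kcal/mol at B3LYP-D3(BJ)/def2-TZVP: the reaction energy shifts by +2.7 kcal/mol. For this class (92 counted steps), the shift has its median at +2.3 kcal/mol; +1.9 kcal/mol to +2.8 kcal/mol holds eight of ten; among those counted, this step lies inside that span. With a further step of this class in hand, add 2.3 kcal/mol to the value at B3LYP-D3(BJ)/def2-SVP, and the result estimates that step's reaction energy at B3LYP-D3(BJ)/def2-TZVP, usually to within 0.5 kcal/mol, that span's farthest reach from its median; it is the shift's spread that the margin measures: how near either level comes to the true value is another matter. On this step: -19.4 kcal/mol plus 2.3 kcal/mol gives -17.1 kcal/mol; the value computed at B3LYP-D3(BJ)/def2-TZVP is -16.7 kcal/mol, a gap of 0.4 kcal/mol, inside the margin.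

How often such an estimate holds was counted on some computed cases of the class; for further cases it may hold less often.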